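I start with what the forecaster had. It saw the structures, the bonds that change, the level and the medium. It saw no number of the calculation. So I look at the same drawing and stay with it for a moment.

Here is the drawing: `CO[C:3](=[CH2:5])[O:1][CH2:7]/[CH:4]=[CH:9]/c1ccncc1>>CO[C:3]([CH2:5][C@H:9](c1ccncc1)[CH:4]=[CH2:7])=[O:1]`.

As drawn, from left to right, this step is a Claisen-type [3,3]-sigmatropic rearrangement of an allyl vinyl or allyl aryl ether, sulfide or amine.

I read the left side atom by atom. C3 carries a methoxy group. C3 is double-bonded to the methylene carbon C5 and single-bonded to O1. O1 is bonded to C7, and C7 is bonded to C4. C4 is double-bonded to C9, and C9 bears the pyridyl ring.

Now the right side. C5-C9 forms. O1-C7 breaks. C3-O1 rises to a double bond, and C5-C3 drops to a single bond. C7-C4 rises to a double bond, and C4-C9 drops to a single bond. The six reacting atoms form a ring, and at the saddle point they lie roughly as in the boat form of cyclohexane.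

Now the forecaster's reasoning. The forecaster reasoned that a weak oxygen-carbon single bond would be traded for a strong carbonyl group. It expected a strongly exothermic step. The forecaster concluded that the transition state should be central rather than late. The forecaster reasoned that the methoxy group would make the transition state more dissociative, with O1-C7 well stretched and C5-C9 still long. It thought that the pyridyl ring on C9 would favour a long forming bond. It argued that the conjugation of that ring with C4-C9 would be lost, which should raise the cost of the step. The forecaster judged that a boat should cost more than a chair. It expected C5-C9 to be the longer of the two bonds at the transition state. The forecaster guessed a figure for the barrier and one for each of those two bonds.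

I take the bond that breaks. The path opens with an O1-C7 distance of 1.44 Å at the reactant end of the path. The optimised saddle point has an O1-C7 distance of 1.90 Å at the transition state. The forecast of 2.02 Å for O1-C7 proved 0.12 Å too long, which counts as a hit.

Next, the bond that forms. The path closes with a C5-C9 distance of 1.55 Å at the product end of the path. Back at the saddle point I find a C5-C9 distance of 2.58 Å at the transition state. The forecast of 2.38 Å for C5-C9 proved 0.20 Å too short.

How far has each bond come? I need a scale for that, and the charges are IAO charges and the bond orders are of Wiberg's kind, in the IAO basis, at B3LYP-D3(BJ)/def2-SVP. The saddle point has a bond order of 0.21 for C5-C9 at the transition state and a bond order of 0.44 for O1-C7. Around the ring I find a bond order of 1.33 for C3-O1 and a bond order of 1.36 for C7-C4. I add a bond order of 1.49 for C5-C3 and a bond order of 1.52 for C4-C9.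

The charges come next. I set O1 with a charge of -0.38 e at the reactant end of the path beside O1 with a charge of -0.44 e at the transition state. I set C9 with a charge of -0.13 e at the reactant end of the path beside C9 with a charge of -0.07 e at the transition state.

Now I convert the bond orders into progress. C5-C9 has covered 21% of the way to its product bond order. O1-C7 has covered 51% of the way to its product bond order. The two forming and breaking bonds have made 36% of their change in bond order on average. The calculation puts this at a synchronicity of 0.59 at the transition state. Along the path O1-C7 changes before C5-C9. The path runs in one stage. The blind forecast that the transition state would be central does not hold: the transition state is early.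

That leaves the energy. Here the level is M06-2X/def2-TZVP//B3LYP-D3(BJ)/def2-SVP in the gas phase, energies are told in electronic energy and a barrier is measured from the reactant at its lowest located minimum, save where something else is named. The whole step comes with a reaction energy of -29.3 kcal/mol in electronic energy between the reactant and the product, each at its lowest located minimum at M06-2X/def2-TZVP//B3LYP-D3(BJ)/def2-SVP in the gas phase.

Now the climb. On the geometries optimised at B3LYP-D3(BJ)/def2-SVP, the saddle point's and those of the minima on both sides, the barrier in electronic energy above the reactant at its lowest located minimum in the gas phase comes to 21.0 kcal/mol at B3LYP-D3(BJ)/def2-SVP, 19.1 kcal/mol at B3LYP-D3(BJ)/6-31G(d), 27.2 kcal/mol at M06-2X/6-311+G(d,p), 28.0 kcal/mol at ωB97X-D/def2-SVP and 28.3 kcal/mol at M06-2X/def2-TZVP. The blind forecast of 29.0 kcal/mol for the barrier in electronic energy above the reactant at its lowest located minimum at M06-2X/def2-TZVP//B3LYP-D3(BJ)/def2-SVP in the gas phase proved 0.7 kcal/mol too high, which counts as a hit.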